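What was the forecaster's first thought on seeing these structures? Look at them with me: `CO[C:7]1=[CH:6][C@@H:11]2[O:10][C:1](=O)[C@@:4]1(C(F)(F)F)[CH:2]=[CH:3]2>>O=[C:1]=[O:10].CO[c:7]1[c:4](C(F)(F)F)[cH:2][cH:3][cH:11][cH:6]1`. The step drawn here, read from left to right, is a retro-Diels-Alder loss of carbon dioxide from the bicyclic adduct of a 2-pyrone and an alkyne. The forecaster reasoned that the lactone bridge would leave as carbon dioxide and that the six carbons that remain would become a benzene ring.

Before we follow that thought, read the left-hand structure for yourself. You have two bridgeheads, C4 and C11, and three bridges between them. One bridge is C2 and C3, joined by a double bond. Another is C7 and C6, also joined by a double bond, and C7 carries the methoxy group. The third is the lactone bridge, made of C1 with its carbonyl oxygen and the ring oxygen O10. C4 carries the trifluoromethyl group. Two bonds break, C4-C1 and C11-O10. The six-membered ring of C4, C2, C3, C11, C6 and C7 stays, and on the right it is the benzene ring, with the methoxy and trifluoromethyl groups on neighbouring carbons.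

What should a new benzene ring mean for the energy? The forecaster reasoned that it would give the step a large driving force. It concluded that the transition state should be early because so much energy would be released. And the two bonds at that point? The forecaster pictured both as stretched but still unsevered. It judged C4-C1 to be a relatively weak bond at a quaternary carbon. It thought that C11-O10 would be helped along by the carbon dioxide character developing at C1. From all this the forecaster guessed a barrier and a length for each of the two bonds.

Now you can turn to the calculation. Energies are given in electronic energy at ωB97M-V/def2-TZVP//B3LYP-D3(BJ)/def2-SVP in the gas phase, unless something else is named, and a barrier is counted from the reactant at its lowest located minimum. For the whole step the calculation finds a -45.3 kcal/mol reaction energy in electronic energy between the separate, relaxed molecules of the two sides at ωB97M-V/def2-TZVP//B3LYP-D3(BJ)/def2-SVP in the gas phase. And how high is the pass on the way there? The computed path has a barrier in electronic energy above the reactant at its lowest located minimum at ωB97M-V/def2-TZVP//B3LYP-D3(BJ)/def2-SVP in the gas phase that comes to 17.6 kcal/mol. The blind forecast of 30.0 kcal/mol for the barrier in electronic energy above the reactant at its lowest located minimum at ωB97M-V/def2-TZVP//B3LYP-D3(BJ)/def2-SVP in the gas phase lies 12.4 kcal/mol over the calculated value.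

What do the two breaking bonds look like at the top? Take the carbon-carbon bond: the path has C4-C1 measuring 1.57 Å at the reactant end of the path, then C4-C1 measuring 1.77 Å at the transition state. The forecast of 2.20 Å for C4-C1 is 0.43 Å longer than the calculated value. For the carbon-oxygen bond the optimised structures give C11-O10 measuring 1.47 Å at the reactant end of the path, then C11-O10 measuring 1.92 Å at the transition state. The forecast of 1.90 Å for C11-O10 is 0.02 Å shorter than the calculated value and counts as a hit.

Lengths are one ruler, and bond orders are another. By bond order is meant the Wiberg bond order in the IAO basis, by charge the IAO charge, at B3LYP-D3(BJ)/def2-SVP. The bond order of C4-C1 at the transition state, 0.64, is larger than that of C11-O10, 0.44. What about the rest of the skeleton? Of the two drawn double bonds you now see a C2-C3 bond order of 1.76 at the transition state and a C7-C6 bond order of 1.55. Around C4 the ring has a C4-C2 bond order of 1.07 and a C4-C7 bond order of 1.04. Around C11 it has a C3-C11 bond order of 1.13 and a C11-C6 bond order of 1.21. In the departing unit you find an O10-C1 bond order of 1.40.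

Now go through the charges, atom by atom. For the oxygen that leaves, the path has -0.33 e on O10 at the reactant end of the path, then -0.40 e on O10 at the transition state. The carbon beside it shows 0.52 e on C1 at the reactant end of the path, then 0.52 e on C1 at the transition state. At the bridgehead that keeps the trifluoromethyl group you find -0.10 e on C4 at the reactant end of the path, then -0.11 e on C4 at the transition state. The other bridgehead has 0.07 e on C11 at the reactant end of the path, then 0.06 e on C11 at the transition state.

So how far has each breaking bond come? C4-C1 has made 27% of its change in bond order, while C11-O10 has made 50% of its change in bond order. Along the path C4-C1 lags behind C11-O10. The pair shows a synchronicity of 0.70 at the transition state. The path runs in one stage. The two breaking bonds have made 38% of their change in bond order on average at the transition state. The blind forecast that the transition state would be early holds: this is an early transition state.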